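Student: Which bonds have to change when `CCCC=O` gives `CC` and `C=C=O`, and how high does the saddle point stand?

Read the labelled reactant, `C[CH2:6][CH2:5][CH:2]=O`, before anything else. C2 is the carbonyl carbon; it bears the oxygen, the hydrogen H2 and the neighbouring carbon C5. C5 bears H5 and is bonded to C6, a methylene carbon that carries a methyl group. In the products, the former H5 sits on C6 and the former H2 sits on C5. C6-H5 forms and C5-H2 forms. C5-H5 breaks, C2-H2 breaks, and C6-C5 breaks. C5-C2 rises to a double bond, as the drawn ketene shows.

What would one expect from the structures alone? The forecaster reasoned that both hydrogens shift between neighbouring carbons through a cramped arrangement of three centres. It reasoned that a strong bond between two carbons has to be given up as well. The forecaster thought that no group in the molecule helps, and it judged the two products to be less stable than the aldehyde, so it expected a very large barrier. The forecaster pictured both hydrogens roughly between their old and new carbons, with C5-H5 expected to be stretched somewhat more than C2-H2. It argued that the leaving ethyl fragment would drag H5 outward with it, so the shift of H5 should be the further advanced of the two. The shift of H2 was expected to depend on the new double bond at C5 and C2.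

The energies at B97-D3/def2-mSVP are electronic energies in the gas phase, each side as the set optimised it, the molecules of a side together as one complex: the energies and the saddle point come from the data set of Grambow, Pattanaik and Green, which checked that the motion of the imaginary mode fits the bonds that change and reports no path followed down from the saddle point. Ours, at B3LYP-D3(BJ)/def2-SVP on the set's geometries, are the bond orders (Wiberg, IAO basis), the IAO charges and any energy named at that level.

Now the picture at the saddle point. The optimised structure has 1.18 Å for C6-H5 and 1.82 Å for C5-H2 and 1.47 Å for C5-H5 and 1.17 Å for C2-H2 and 2.52 Å for C6-C5 at the transition state. For reference, the aldehyde shows a C5-H5 distance of 1.11 Å in the reactant and a C2-H2 distance of 1.12 Å. On the hydrogen that C5 gives up, the blind forecast of 1.42 Å for C5-H5 at the transition state was 0.05 Å too short, which counts as a hit. The forecast of 1.35 Å for C2-H2 was 0.18 Å too long.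

How far has each bond come? In bond order, C5-H5 stands at 71% of its change in bond order, and C2-H2 stands at 20% of its change in bond order. Of the two hydrogen shifts, the blind forecast that C5-H5 would be further along than C2-H2 at the transition state holds: at the transition state, C2-H2 is less advanced than C5-H5. The two new bonds to hydrogen differ as well: the bond order of C6-H5 at the transition state, 0.68, is larger than that of C5-H2, 0.13. For the carbon skeleton, C6-C5 stands at 79% of its change in bond order at the transition state. The neighbouring bond shows a bond order of 1.44 for C5-C2. Over the whole set, on average the several forming and breaking bonds stand at 51% of their change in bond order, and the transition state is central.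

Only now the energies. The calculation gives a barrier of 81.7 kcal/mol above the reactant. Regarding that height, the blind forecast of 88.0 kcal/mol for the barrier was 6.3 kcal/mol too high. Comparing the two sides yields a reaction energy that comes to 15.4 kcal/mol. For the way back there is a reverse barrier above the products' complex that comes to 66.3 kcal/mol. A second calculation, at the more reliable ωB97M-V/def2-TZVP//B3LYP-D3(BJ)/def2-SVP, gives this step a forward barrier of 92.9 kcal/mol.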